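Read from the structures as drawn, the five-membered ring of `Cl[c:2]1[cH:9][cH:7][cH:3]o1` carries a chlorine on C2, next to the ring oxygen, while C3 on the other side of that oxygen bears only hydrogen. In `O=C/[CH:4]=[CH:8]/Cl` the aldehyde group sits on C4 and a chlorine on C8. Two bonds form, C2-C8 and C3-C4, so the two chlorine-bearing carbons become neighbours in `O=C[C@@H:4]1[C@H:3]2[CH:7]=[CH:9][C@:2](Cl)(O2)[C@H:8]1Cl`. C2-C9 drops to a single bond, C7-C3 drops to a single bond, C8-C4 drops to a single bond, and C9-C7 rises to a double bond. The reacting atoms form a ring of six atoms at the saddle point, which is exo, with the aldehyde partner s-cis.

How high is the barrier of this one saddle point, and how does the answer depend on the kind of energy and on the starting point of the count? A convention is needed: energies are given in electronic energy at ωB97M-V/def2-TZVP//B3LYP-D3(BJ)/def2-SVP in the gas phase, unless something else is named, and a barrier is counted from the separated molecules. On that footing the calculation gives a barrier in electronic energy above the separated molecules at ωB97M-V/def2-TZVP//B3LYP-D3(BJ)/def2-SVP in the gas phase that comes to 20.3 kcal/mol.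

The kinds of energy come next, in turn. With vibrations included at their ground level, going from electronic energy to electronic energy with zero-point energy at B3LYP-D3(BJ)/def2-SVP in the gas phase raises the barrier, counted from the separated molecules, by 1.1 kcal/mol. For the thermal step beyond that, going from electronic energy to enthalpy at B3LYP-D3(BJ)/def2-SVP in the gas phase moves the barrier, counted from the separated molecules, by 0.4 kcal/mol, which counts as about the same. For the free energy, going from electronic energy to free energy (harmonic, 1 atm) at B3LYP-D3(BJ)/def2-SVP in the gas phase raises the barrier, counted from the separated molecules, by 14.5 kcal/mol. The treatment of low modes after Grimme lets the entropy of each vibration lie between that of a harmonic oscillator and that of a free rotor, closer to the rotor the softer the vibration is, while zero-point energy and enthalpy stay harmonic. With it, going from electronic energy to free energy (low modes after Grimme, 1 atm) at B3LYP-D3(BJ)/def2-SVP in the gas phase raises the barrier, counted from the separated molecules, by 14.9 kcal/mol. Changing the standard state as well leads to a barrier in free energy (low modes after Grimme, 1 M) above the separated molecules at ωB97M-V/def2-TZVP//B3LYP-D3(BJ)/def2-SVP in the gas phase that comes to 33.2 kcal/mol.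

One question remains: from where is the barrier counted, and how far apart do the possible starting points lie? As the optimised structures have it, counted from the complex of the two partners the barrier in electronic energy at B3LYP-D3(BJ)/def2-SVP in the gas phase is 5.9 kcal/mol higher than counted from the separated molecules. Keep basis-set superposition in mind: with a double-zeta basis, partners that sit close use each other's basis functions, so the complex and the saddle point both come out a few kcal/mol too low relative to the separated molecules. The same saddle point then has a barrier in electronic energy above the complex of the two partners at ωB97M-V/def2-TZVP//B3LYP-D3(BJ)/def2-SVP in the gas phase that comes to 23.7 kcal/mol.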